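The bonds to be made and broken, named by their atom labels, can be read from the reaction as drawn: `COC(=O)[C:4]1=[C:9](C(=O)C(F)(F)F)[N:2](C)[C:7](=[O:1])[C:3]1=[O:10]>>COC(=O)[C:4](/[C:9](C(=O)C(F)(F)F)=[N:2]/C)=[C:3]=[O:10].[C-:7]#[O+:1]`. As drawn, from left to right, this step is a loss of carbon monoxide from a pyrrole-2,3-dione to an imidoylketene.

Two bonds break, N2-C7 and C7-C3, and both of them end at C7. No bond forms between atoms that were unlinked in the starting material, and the remaining changes are changes of bond order. That starting material, `COC(=O)[C:4]1=[C:9](C(=O)C(F)(F)F)[N:2](C)[C:7](=[O:1])[C:3]1=[O:10]`, is one molecule with a five-membered ring made of N2, C7, C3, C4 and C9. C7 is the amide carbonyl carbon: it carries O1 and is bonded to N2 and C3. C3 is the ketone carbon beside it: it carries O10 and is bonded to C7 and C4. The two carbonyl groups therefore stand next to each other in the ring. C4 and C9 are joined by the ring's carbon-carbon double bond. C4 bears the methyl ester group, C9 bears the trifluoroacetyl group, and N2 bears a methyl group. None of these three groups has a bond on the list of changes.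

One molecule gives two. C7 leaves with O1 as carbon monoxide, `[C-:7]#[O+:1]`, and C7-O1 rises to a triple bond. The ring is gone, and what remains is the open chain `C/[N:2]=[C:9](\C(=O)C(F)(F)F)[C:4](=[C:3]=[O:10])C(=O)OC`. In it, N2-C9 rises to a double bond, which gives an imine with the methyl group on N2 and the trifluoroacetyl group on C9. C4-C9 drops to a single bond. C3-C4 rises to a double bond, and C3 is now the central carbon of the ketene, bonded to C4 and O10.

Electronic energies in the gas phase, barriers from the reactant at its lowest located minimum; both levels on geometries from B3LYP-D3(BJ)/def2-SVP. The barrier of this step: 40.6 kcal/mol at B3LYP/def2-SVP; 39.9 kcal/mol at B3LYP-D3(BJ)/def2-SVP; the move, -0.7 kcal/mol. In its class, 84 steps computed alike, the same change comes to -0.5 kcal/mol in the median and to between -1.0 kcal/mol and -0.1 kcal/mol in eight of ten: this step lies inside that span. A small median move, -0.5 kcal/mol: on a next step of this class computed alike allow for 0.5 kcal/mol around the barrier at B3LYP/def2-SVP with the median added: so near the sum came to the barrier at B3LYP-D3(BJ)/def2-SVP in eight of ten or more of these steps. Tried on this step: 40.1 kcal/mol expected, 39.9 kcal/mol found at B3LYP-D3(BJ)/def2-SVP: off by 0.2 kcal/mol, inside the allowance.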